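How high is the barrier for the step `Cc1cc(-c2ccc(s2)C(c2c(c([c:9]c(c2)F)OC[CH:5]=[CH2:7])C)=O)cc(C)c1O>>c1(C(c2c(C)c3OC[CH:5][CH2:7][c:9]3c(F)c2)=O)sc(-c2cc(C)c(O)c(C)c2)cc1`?

As drawn, the step is a closure of a six-membered ring by an aryl radical at an allyl group.

What sits on and next to the reacting atoms? In the reactant, C9 is a ring carbon that carries neither hydrogen nor substituent. One of its ring neighbours bears the fluorine, and the other bears the ether oxygen. From that oxygen the allyl chain runs through a methylene group to C5 and on to the terminal C7, with a double bond between C5 and C7.

Which bonds have to change? The new bond C7-C9 forms, and C7-C5 drops to a single bond. The drawing shows no bond breaking, and in the product C5 carries the unpaired electron.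

How far apart are C7 and C9 at the saddle? The optimised structure shows a C7-C9 separation of 2.33 Å in the transition state, beside C7-C9 at 1.51 Å at the path's end.

And what of the double bond between C7 and C5? The computed structures give C7-C5 at 1.32 Å at the reactant end of the path, C7-C5 measuring 1.34 Å in the transition state and C7-C5 measuring 1.48 Å at the path's end.

What does the closure cost in energy? For the figures here, barriers count from the starting minimum, in gas-phase electronic energy. The origin of both energies and geometries is OrbMol v2, which is a neural network potential. The calculation returns a barrier that comes to 6.2 kcal/mol. The barrier rests on one starting conformer.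

Where does the step come out? For the whole step there is a -41.6 kcal/mol reaction energy between the two end minima. The potential was trained to match ωB97M-V with def2-TZVPD.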